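`CC(C)(C)[C@@H:5]1[CH2:2][O:7][C:1]1=O>>CC(C)(C)[CH:5]=[C:1]=O.[CH2:2]=[O:7]`

`O=[C:1]1[O:7][CH2:2][C@H:5]1c1ccccn1>>O=[C:1]=[CH:5]c1ccccn1.[O:7]=[CH2:2]`

The two reactions shown share their class: either one, taken from left to right as drawn, is a [2+2] cycloreversion of a beta-lactone to a ketene and a carbonyl compound.

The single change between the two structures is the group on C5: the tert-butyl member has a tert-butyl group there, and the 2-pyridyl member has a 2-pyridyl group, joined through the ring carbon next to the ring nitrogen. On the left-hand side of each reaction stands one molecule, a beta-lactone built on a four-membered ring. In that ring C1, which carries the carbonyl oxygen, is bonded to O7 and to C5, and C2, a methylene carbon, links O7 to C5. The right-hand side of each reaction holds two molecules: a ketene, made up of C5 and C1 with the carbonyl oxygen on C1 and the varied group on C5, and formaldehyde, made up of C2 and O7. In both members C5-C2 breaks and O7-C1 breaks. C5-C1 rises to a double bond, and C2-O7 rises to a double bond. The varied group sits directly on C5 on both sides: on a ring carbon of the beta-lactone on the left, on the terminal carbon of the ketene on the right. C5 is itself an atom whose bonds change.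

The four reaction energies are electronic energies, computed for the gas phase; one definition serves both members: right-hand side less left-hand side, taken between the separate, relaxed molecules of the two sides; a difference of 1.0 kcal/mol or less is too close to call; above that, the lower reaction energy is the more negative or less positive one; reactants and products keep the structures optimised at B3LYP-D3(BJ)/def2-SVP, at whichever level their energy is computed.

At B3LYP-D3(BJ)/def2-SVP, 38.4 kcal/mol is computed as the reaction energy of the tert-butyl member, 32.2 kcal/mol as that of the 2-pyridyl member; the difference comes to 6.2 kcal/mol, and the lower value belongs to the 2-pyridyl member.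

For the reaction energy at B3LYP-D3(BJ)/def2-TZVP the calculation returns 32.4 kcal/mol for the tert-butyl member and 26.9 kcal/mol for the 2-pyridyl member; the two differ by 5.5 kcal/mol, with the 2-pyridyl member the lower.

The difference, the 2-pyridyl member's reaction energy less the tert-butyl member's, is what a formal exchange would cost or give: the 2-pyridyl member's reaction forwards together with the tert-butyl member's backwards.

The step from B3LYP-D3(BJ)/def2-SVP to B3LYP-D3(BJ)/def2-TZVP changes the reaction energy of the tert-butyl member by -6.0 kcal/mol and that of the 2-pyridyl member by -5.3 kcal/mol: the difference goes from -6.2 kcal/mol to -5.5 kcal/mol, a change of 0.7 kcal/mol.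

In this class, where 170 pairs of 138 reactions are counted, one reaction energy shifts by 5.8 kcal/mol and a pair's difference by 0.3 kcal/mol (median sizes); in eight pairs out of ten the difference changes by 0.8 kcal/mol at most; ranking is possible at B3LYP-D3(BJ)/def2-SVP for 136 pairs: at B3LYP-D3(BJ)/def2-TZVP the ranking comes out the same in 131, opposite in none, too close to call in 5; this pair was itself counted for the class.

In the case of one more pair from this class, take the difference as it stands at B3LYP-D3(BJ)/def2-SVP and use that value at B3LYP-D3(BJ)/def2-TZVP: eight pairs out of ten stay within 0.8 kcal/mol; in 131 of the 136 ranked pairs the lower member stays the same; a difference changes by 0.3 kcal/mol in the median, a reaction energy on its own shifts by 5.8 kcal/mol: at least twice as much; agreement between the two settings is counted; the accuracy of either level is a separate matter.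

The rule, applied to this pair, misses by 0.7 kcal/mol, within the 0.8 kcal/mol allowed; the 2-pyridyl member stays the lower member, at B3LYP-D3(BJ)/def2-SVP and at B3LYP-D3(BJ)/def2-TZVP.

How often such an estimate holds was counted on some computed cases of the class; for further cases it may hold less often.

With the geometries unchanged, a better level, ωB97M-V/def2-TZVP, gives reaction energies of +39.0 kcal/mol for the tert-butyl member and +33.9 kcal/mol for the 2-pyridyl member.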